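`N#CC[C:3]#[N+:7][S-:6].C1CC[C:2](=[O:8])C1>>N#CC[C:3]1=[N:7][S:6][C:2]2(CCCC2)[O:8]1`

`C[C:3]#[N+:7][S-:6].C1CC[C:2](=[O:8])C1>>C[C:3]1=[N:7][S:6][C:2]2(CCCC2)[O:8]1`

Taken from left to right as drawn, each of the two reactions is a 1,3-dipolar cycloaddition of a nitrile sulfide to a carbonyl group.

The cyanomethyl member, drawn first, and the methyl member, drawn second, take the same ketone, cyclopentanone, with C2 as its carbonyl carbon and O8 as its carbonyl oxygen. Beside the ketone, each left-hand side has a nitrile sulfide, a chain of C3, N7 and S6 with a formal positive charge on N7 and a formal negative charge on S6. Each right-hand side is one molecule, free of formal charges, with two five-membered rings that share one carbon atom. One of these is the carbocycle of the ketone. The other is new and runs from C3 through N7, S6, C2 and O8 back to C3. Two bonds form, C3-O8 and S6-C2. The triple bond C3-N7 of the left-hand side stands as a double bond on the right, and the double bond O8-C2 drops to a single bond. The one group that is changed sits on C3, an atom whose bonds change, on both sides of each reaction. In the cyanomethyl member, a methylene carbon joins this group to C3, which places the cyano group one carbon further off. In the methyl member, the group on C3 is the methyl group.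

Lower means further towards the negative; at 1.0 kcal/mol or less apart, two reaction energies are too close to call; the same structures, optimised at B3LYP-D3(BJ)/def2-SVP, are used for both kinds of energy, and the harmonic frequencies come from that level; what is compared throughout is the reaction energy at B3LYP-D3(BJ)/def2-SVP in the gas phase; for both members the reaction energy is taken between the separate, relaxed molecules of the two sides, right-hand side less left-hand side; free energy is meant at 298.15 K, with each molecule as an ideal gas at 1 atm; two molecules end as one in both reactions: translation and rotation are given up for vibration, a loss of entropy that the free energy counts and the electronic energy does not. The cyanomethyl member has a reaction energy of -36.1 kcal/mol in electronic energy, the methyl member one of -30.0 kcal/mol: the cyanomethyl member is lower in reaction energy by 6.1 kcal/mol. For the reaction energy in free energy the calculation returns -19.4 kcal/mol for the cyanomethyl member and -14.6 kcal/mol for the methyl member, so that the cyanomethyl member lies 4.8 kcal/mol lower. Subtracting the cyanomethyl member's reaction energy from the methyl member's gives the energy of a formal exchange: the methyl member's reaction forwards, the cyanomethyl member's backwards. From electronic energy to free energy, +16.7 kcal/mol is the shift of the cyanomethyl member's reaction energy and +15.4 kcal/mol that of the methyl member's; with its sign, the difference is +6.1 kcal/mol before and +4.8 kcal/mol after the change, 1.3 kcal/mol apart. From 36 reactions of this class 38 pairs were formed and counted: the median shift of a reaction energy is 16.7 kcal/mol in size, the median change of a difference 0.9 kcal/mol; eight in ten differences change by 1.1 kcal/mol or less; ranking is possible in electronic energy for 31 pairs: in free energy the ranking comes out the same in 30, opposite in none, too close to call in 1; this pair is one of the pairs counted for the class. On a further pair from this class, no correction is applied: the difference in electronic energy is taken over in free energy, and eight times out of ten that misses by 1.1 kcal/mol or less; the ranking is kept in 30 of 31 ranked pairs; single reaction energies are shifted at least twice as much, 16.7 kcal/mol against 0.9 kcal/mol in the median; what is measured is the change of the kind of energy, not the error of the harmonic treatment. This pair's own difference changes by 1.3 kcal/mol between the two settings, outside the rule's 1.1 kcal/mol; and the cyanomethyl member keeps the lower reaction energy from electronic energy to free energy.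

How often such an estimate holds was counted on some computed cases of the class; for further cases it may hold less often.

The electronic reaction energies are better taken from ωB97M-V/def2-TZVP, which on the same geometries gives -43.9 kcal/mol for the cyanomethyl member and -36.9 kcal/mol for the methyl member.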